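Take `O=[C:5]=[C:8](Cl)Cl.C[C:1]#[CH:6]>>C[C:1]1=[CH:6][C:8](Cl)(Cl)[C:5]1=O`: which bonds have to be made, and which give way? C8-C6 and C5-C1 form; C8-C5 drops to a single bond, and C1-C6, a triple bond on the left, is a double bond on the right. As drawn, from left to right, this step is a [2+2] cycloaddition of a ketene with an alkyne to a cyclobutenone. What do you have on the left? The ketene is dichloroketene: C5 carries the oxygen by a double bond, and C8 bears both chlorines. The alkyne is propyne: C1 bears the methyl group and C6 bears one hydrogen. And on the right? You have one molecule, a four-membered ring of C1, C6, C8 and C5. Which neighbours are new to each other? The methyl-bearing C1 now has the carbonyl carbon C5 beside it, and the chlorine-bearing C8 has the hydrogen-bearing C6. The geometries come from B3LYP-D3(BJ)/def2-SVP and stay the same at both levels; reaction energies are differences between the separate, relaxed molecules of the two sides; all energies are electronic energies in the gas phase. At B3LYP-D3(BJ)/def2-SVP this step's reaction energy is -57.0 kcal/mol; at B3LYP-D3(BJ)/def2-TZVP it is -50.8 kcal/mol: a shift of +6.2 kcal/mol. Over 76 counted steps of this class, the median shift is +7.1 kcal/mol, with eight of ten between +5.9 kcal/mol and +8.0 kcal/mol; this step is among those counted and lies inside that span. As to a further step of the class, the class's rule gives that step's reaction energy at B3LYP-D3(BJ)/def2-TZVP as the one at B3LYP-D3(BJ)/def2-SVP plus 7.1 kcal/mol, usually to within 1.2 kcal/mol, that span's farthest reach from its median; the margin tells how well the one level can stand in for the other in this class, not how accurate either is. For this step the rule yields -57.0 kcal/mol plus 7.1 kcal/mol, that is -49.9 kcal/mol, against -50.8 kcal/mol at B3LYP-D3(BJ)/def2-TZVP, 0.9 kcal/mol away, inside the margin.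

How often such an estimate holds was counted on some computed cases of the class; for further cases it may hold less often.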